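Question: for the shift of the allyl chain from oxygen to carbon that takes the anion `[CH2:5]=[CH:9][CH2:8][O:3][CH-:1][c:4]1ccc(OC)cc1` to the alkoxide `C=CC[C@H]([O-])c1ccc(OC)cc1`, what barrier and what reaction energy does each of the available levels of theory give for this one saddle point?

Answer: C5-C1 forms and C8-O3 breaks. In the labelled reactant, `COc1cc[c:4]([CH-:1][O:3][CH2:8][CH:9]=[CH2:5])cc1`, C1 carries the formal negative charge and is bonded to O3 and to the ring carbon C4. O3 holds the chain through C8, and C5 is the terminal alkene carbon at the far end of that chain. In the same step, C5-C9 drops to a single bond and C9-C8 rises to a double bond. The labelled product, `COc1cc[c:4]([C@H:1]([CH2:5][CH:9]=[CH2:8])[O-:3])cc1`, has its formal negative charge on O3, and C1 is bonded to H, C4, O3 and C5. The chain is therefore attached through the end that was the alkene terminus in the reactant.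

The saddle point and the minima on both sides were located by optimisation at B3LYP-D3(BJ)/def2-SVP, and each other level is a single point on those geometries. Two questions are open. How high is the barrier for this step at each level, and how far apart are the numbers? What follows is electronic energy at B3LYP-D3(BJ)/def2-SVP in the gas phase wherever nothing else is named, with each barrier counted from the reactant at its lowest located minimum.

The optimised saddle point of this rearrangement gives a barrier in electronic energy above the reactant at its lowest located minimum at B3LYP-D3(BJ)/def2-SVP in the gas phase that comes to 5.3 kcal/mol. For the full change from anion to alkoxide, the calculation has a reaction energy in electronic energy between the separate, relaxed molecules of the two sides at B3LYP-D3(BJ)/def2-SVP in the gas phase that comes to -22.9 kcal/mol.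

The next level to take is a single point on those same geometries. For the saddle point, it yields a barrier in electronic energy above the reactant at its lowest located minimum at M06-2X/6-311+G(d,p)//B3LYP-D3(BJ)/def2-SVP in the gas phase that comes to 10.1 kcal/mol. Going from B3LYP-D3(BJ)/def2-SVP to M06-2X/6-311+G(d,p)//B3LYP-D3(BJ)/def2-SVP, in electronic energy in the gas phase, raises the barrier, counted from the reactant at its lowest located minimum, by 4.9 kcal/mol. The two ends of the step are separated by a reaction energy in electronic energy between the separate, relaxed molecules of the two sides at M06-2X/6-311+G(d,p)//B3LYP-D3(BJ)/def2-SVP in the gas phase that comes to -26.1 kcal/mol.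

The remaining level is again a single point. Here the saddle point comes out with a barrier in electronic energy above the reactant at its lowest located minimum at ωB97M-V/def2-TZVP//B3LYP-D3(BJ)/def2-SVP in the gas phase that comes to 11.0 kcal/mol. Going from B3LYP-D3(BJ)/def2-SVP to ωB97M-V/def2-TZVP//B3LYP-D3(BJ)/def2-SVP, in electronic energy in the gas phase, raises the barrier, counted from the reactant at its lowest located minimum, by 5.8 kcal/mol. For the two ends of the step, this single point returns a reaction energy in electronic energy between the separate, relaxed molecules of the two sides at ωB97M-V/def2-TZVP//B3LYP-D3(BJ)/def2-SVP in the gas phase that comes to -27.4 kcal/mol.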